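`C/[N:3]=[N+:9](\C)[N-:2]C(=O)C(F)(F)F.COC(=O)[CH:1]=[CH2:5]`

The ring in which the bonds change holds five atoms, N3, N9, N2, C1 and C5, and it comes from this step: `C/[N:3]=[N+:9](\C)[N-:2]C(=O)C(F)(F)F.COC(=O)[CH:1]=[CH2:5]>>COC(=O)[C@H:1]1[N:2](C(=O)C(F)(F)F)[N:9](C)[N:3](C)[CH2:5]1`. In the azimine on the left, `C/[N:3]=[N+:9](\C)[N-:2]C(=O)C(F)(F)F`, three nitrogens stand in a chain: N3 and N9 each carry a methyl group, N9 bears the formal plus charge, and N2 at the other end bears the formal minus charge and the trifluoroacetyl group. In the alkene `COC(=O)[CH:1]=[CH2:5]`, C1 carries the ester group and C5 is the methylene end. Two bonds form, N3-C5 and N2-C1. C1-C5 drops to a single bond, and N3-N9 drops to a single bond. The step drawn here, read from left to right, is a 1,3-dipolar cycloaddition of an azimine to an alkene.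

How high is the barrier of this step? In which kind of energy is it quoted, and from which point on the path is it counted?

To start, unless something else is named, an energy here is an electronic energy at ωB97M-V/def2-TZVP on geometries from B3LYP-D3(BJ)/def2-SVP in the gas phase, and a barrier is counted from the separated molecules. This step's numbers are for its exo transition state. For this step the bare figure is a barrier of 11.0 kcal/mol in electronic energy above the separated molecules at ωB97M-V/def2-TZVP//B3LYP-D3(BJ)/def2-SVP in the gas phase. With the vibrations of the zero point included, the step shows a barrier of 12.3 kcal/mol in electronic energy with zero-point energy above the separated molecules at ωB97M-V/def2-TZVP//B3LYP-D3(BJ)/def2-SVP in the gas phase. In enthalpy the step shows a barrier of 11.7 kcal/mol in enthalpy above the separated molecules at ωB97M-V/def2-TZVP//B3LYP-D3(BJ)/def2-SVP in the gas phase. Free energy at the pressure standard gives a barrier of 26.7 kcal/mol in free energy (harmonic, 1 atm) above the separated molecules at ωB97M-V/def2-TZVP//B3LYP-D3(BJ)/def2-SVP in the gas phase. Handling the low modes after Grimme, at that pressure, gives a barrier of 27.0 kcal/mol in free energy (low modes after Grimme, 1 atm) above the separated molecules at ωB97M-V/def2-TZVP//B3LYP-D3(BJ)/def2-SVP in the gas phase. The standard state of a free energy for dissolved species is unit concentration on the molar scale, in place of unit pressure. On that molar standard the step has a barrier of 24.8 kcal/mol in free energy (harmonic, 1 M) above the separated molecules at ωB97M-V/def2-TZVP//B3LYP-D3(BJ)/def2-SVP in the gas phase. The low-mode version of it gives a barrier of 25.1 kcal/mol in free energy (low modes after Grimme, 1 M) above the separated molecules at ωB97M-V/def2-TZVP//B3LYP-D3(BJ)/def2-SVP in the gas phase.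

Every count up to here starts from the separated molecules. The two partners also form a complex, and that minimum is a starting point of its own. Counted from there, the step has a barrier of 15.9 kcal/mol in electronic energy above the complex of the two partners at ωB97M-V/def2-TZVP//B3LYP-D3(BJ)/def2-SVP in the gas phase. Free energy from the same complex comes to a barrier of 19.4 kcal/mol in free energy (harmonic, 1 M) above the complex of the two partners at ωB97M-V/def2-TZVP//B3LYP-D3(BJ)/def2-SVP in the gas phase. How far apart do the two zeros lie? Counted from the complex of the two partners the barrier in electronic energy at B3LYP-D3(BJ)/def2-SVP in the gas phase is 8.4 kcal/mol higher than counted from the separated molecules. Keep basis-set superposition in mind: with a double-zeta basis, partners that sit close use each other's basis functions, so the complex and the saddle point both come out a few kcal/mol too low relative to the separated molecules.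

The step has a reaction energy of -33.8 kcal/mol in electronic energy between the minima at the two ends of the path at ωB97M-V/def2-TZVP//B3LYP-D3(BJ)/def2-SVP in the gas phase. It also has a reaction energy of -29.1 kcal/mol in electronic energy between the minima at the two ends of the path at B3LYP-D3(BJ)/def2-SVP in the gas phase.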